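`C1CCC(/[CH:3]=[CH:2]/[CH2:7][SiH3:6])C1`

The bond to be made is Si6-C3 and the bond to be broken is Si6-C7, in `C1CCC(/[CH:3]=[CH:2]/[CH2:7][SiH3:6])C1>>C1CCC([C@@H:3]([SiH3:6])[CH:2]=[CH2:7])C1`. As drawn, from left to right, this step is a 1,3-silyl shift of an allylsilane.

What is the reactant? It is a chain of three carbons, C7, C2 and C3, attached to a cyclopentane ring of five carbons. C7 is a methylene carbon that bears the silyl group, Si6 with its three hydrogens. C2 and C3 are joined by a double bond, drawn trans, and each of them bears one hydrogen. C3 also bears the ring. The ring atoms carry no labels, and no bond of the ring changes.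

Where does the silicon go? In the reactant, Si6 is attached to C7, and C3 lies two bonds away from C7 through C2. Si6-C7 breaks at the methylene carbon. Si6-C3 forms at the carbon that bears the ring. The silyl group keeps its three hydrogens on the way from one carbon to the other.

What becomes of the double bond? C2-C3 drops to a single bond, and C7-C2 rises to a double bond. C2 stands between the two reacting ends and keeps its one hydrogen.

What is new in the product? C7 is now a terminal methylene carbon, doubly bonded to C2, and the two form a vinyl group. C3 is now a stereocentre, drawn with one configuration, and bears a hydrogen, the silyl group, the ring and that vinyl group.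

On geometries from B3LYP-D3(BJ)/def2-SVP throughout: electronic energies in the gas phase, with barriers from the reactant at its lowest located minimum. -1.2 kcal/mol: by so much this step's barrier moves from B3LYP-D3(BJ)/def2-SVP, 51.0 kcal/mol, to B3LYP-D3(BJ)/def2-TZVP, 49.8 kcal/mol. Eight of ten of the 138 steps of its class computed alike show a move between -1.6 kcal/mol and -0.9 kcal/mol, with a median of -1.3 kcal/mol: this step lies inside that span. Add the class's median to a barrier at B3LYP-D3(BJ)/def2-SVP: in eight of ten or more of these steps the sum lay within 0.4 kcal/mol of the barrier at B3LYP-D3(BJ)/def2-TZVP; on a next step of the class allow for as much. On this step itself 51.0 kcal/mol with the median added gives 49.7 kcal/mol, 0.1 kcal/mol from the 49.8 kcal/mol at B3LYP-D3(BJ)/def2-TZVP: within that allowance; with nothing added the two barriers lie 1.2 kcal/mol apart; this step is itself among the 138 steps counted.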